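`CC(C)[C:5](=[CH2:3])[CH2:8][Se@@:1](C)=[O:6]`

Five atoms make up the ring in which the bonds change, Se1, O6, C3, C5 and C8, in the reaction `CC(C)[C:5](=[CH2:3])[CH2:8][Se@@:1](C)=[O:6]>>CC(C)[C:5]([CH2:3][O:6][Se:1]C)=[CH2:8]`. The starting molecule is an open chain. Selenium Se1 bears a methyl group, a double bond to oxygen O6 and a single bond to the methylene carbon C8. C8 is joined to C5, the middle carbon of the three-carbon chain of C3, C5 and C8. C5 carries an isopropyl group and a double bond to the methylene end C3, and C3 and C8 bear hydrogens and no other group. Across the ring, the new bond C3-O6 forms at that methylene end, and C8-Se1 breaks in the same step. C5-C8 rises to a double bond, C3-C5 drops to a single bond, and Se1-O6 drops to a single bond. In the product, O6 links C3 to selenium, and C8 is the new methylene end on C5.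

For this reaction's class there is a card (a summary in numbers, counted over reactions of one class), made from 33 reactions that we computed ourselves; as drawn, each is a [2,3]-sigmatropic rearrangement of an allylic sulfoxide or selenoxide (the Mislow-Evans type); without exception they start from allyl methyl selenoxide, or an allyl methyl selenoxide with a group on the middle carbon or an (E) group on the far end carbon of the allyl part. Measured from the minimum at the reactant end of the path, every barrier here is an electronic energy at ωB97M-V/def2-TZVP//B3LYP-D3(BJ)/def2-SVP in the gas phase. With 16.5 kcal/mol as their median, eight of ten of the card's barriers fall between 14.9 kcal/mol and 19.0 kcal/mol. On its own members, one left out at a time, the card's estimate errs by 1.3 kcal/mol on the mean and stays within two kcal/mol for 82% of them. For this reaction, left out of the count, the card says 16.5 kcal/mol. Computed for this reaction itself, the barrier is 16.7 kcal/mol. The range of eight in ten of the card's barriers has this one inside it. The estimate missed by 0.2 kcal/mol, too low; that is smaller than the card's mean error of 1.3 kcal/mol. At the saddle point, C3-O6 measures 2.06 Å to 2.15 Å in eight of ten of the card's reactions, 2.12 Å by the card's estimate and 2.14 Å in the calculation; C8-Se1 measures 2.42 Å to 2.60 Å in eight of ten of the card's reactions, 2.50 Å by the card's estimate and 2.53 Å in the calculation.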